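Here is the reaction as drawn, with the bonds to make and break carrying their labels: `CC(=O)OCc1cc[c:1](-[c:2]2[n:3][o:8][c:5](=O)[o:9]2)cc1>>CC(=O)OCc1cc[c:1]([N:3]=[C:2]=[O:9])cc1.O=[C:5]=[O:8]`. C1-N3 forms. C1-C2 breaks, N3-O8 breaks and C5-O9 breaks. That makes one new bond and three lost ones. Two further bonds are drawn single in the starting material and double in the products: C2-O9 rises to a double bond, and O8-C5 rises to a double bond.

Now the starting material, read the way I read any substrate before planning a reaction. A six-carbon aryl ring has an acetoxymethyl group at one position and, directly across the ring, a five-membered heterocycle attached at C1. That heterocycle is joined to the aryl ring through its carbon C2. Going round it, the atoms run C2, N3, O8, C5, O9 and back to C2. C2 is double-bonded to N3, and C5 bears a carbonyl oxygen. None of the bonds in the acetoxymethyl group appears among those that change, so that end of the molecule comes through as drawn.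

Next, follow the atoms into the products. The aryl carbon C1 ends up bonded to N3, and N3 stays attached to C2. C2 keeps O9 and no longer carries the aryl group. The chain C1, N3, C2, O9 is the aryl isocyanate. Every ring atom turns up again in one of the two products: C2, N3 and O9 in the isocyanate, C5 and O8 in carbon dioxide. The carbonyl oxygen stays on C5 and becomes the second oxygen of carbon dioxide. In this one step, then, the aryl group swaps C2 for N3 as its point of attachment, and the heterocycle comes apart into two molecules.

If I want that isocyanate, the practical question is what such a reorganisation costs. How high is the barrier?

No structure was relaxed in a solvent: each number there rests on single points at the gas-phase geometries and is set against the gas phase; energies are electronic, at B3LYP-D3(BJ)/def2-SVP, the barrier counted from the minimum at the reactant end of the path; 0.5 kcal/mol or less counts as about the same. The calculation assigns this step a barrier of 42.3 kcal/mol in the gas phase. The conductor-like model lowers the barrier by 0.6 kcal/mol in acetonitrile and lowers it by 0.4 kcal/mol in toluene: the second counts as about the same as in the gas phase. SMD lowers the barrier by 0.8 kcal/mol in acetonitrile and lowers it by 0.3 kcal/mol in toluene: the second counts as about the same as in the gas phase. The conductor-like model and SMD lie within 0.5 kcal/mol of each other in the barrier, for each solvent. Charges are IAO charges. The labelled atoms are C1 of the aryl ring and C2, N3, O8, C5 and O9 of the heterocycle as drawn; at them C1-N3 forms, C1-C2 breaks, N3-O8 breaks, C5-O9 breaks, C2-O9 rises to a double bond and O8-C5 rises to a double bond. The labelled atoms bear 0.35 e more charge, whatever its sign, at the transition state than at the reactant end of the path. Of every 100 steps computed alike whose labelled atoms bear over 0.10 e more charge, signs aside, at the transition state, acetonitrile in the conductor-like model lowers the barrier in 62, leaves it about the same in 21 and raises it in 17: this step is one of the 62 with the lower barrier; in SMD acetonitrile lowers this step's barrier.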